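Begin with the ring of atoms in which the bonds change: at the transition state of the step `C/[N+:5]([O-:8])=[CH:1]/C1CC1.C[C:4]#[CH:7]>>C[N:5]1[O:8][CH:7]=[C:4](C)[C@@H:1]1C1CC1`, the reacting atoms form a ring of five. Which five? You can read them off the labels. Three come from the nitrone: the chain C1, N5, O8, with N5 in the middle. Two come from the alkyne: C4 and C7.

Now look at each partner as drawn. In the nitrone, N5 bears a formal plus charge, a methyl group and a double bond to C1, while O8 is a terminal oxygen with a formal minus charge. C1 carries one hydrogen and the cyclopropyl group. In the alkyne, a triple bond joins C4, which bears a methyl group, to C7, which bears a hydrogen.

Which carbon of the alkyne goes to which end of the chain? You find the answer in the product. As drawn, C1 is bonded to C4, the carbon with the methyl group, and O8 is bonded to C7, the carbon with the hydrogen. So C1-C4 forms and O8-C7 forms in the same step.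

What becomes of the old multiple bonds? C1-N5 drops to a single bond, and C4-C7 drops to a double bond. The product holds a ring of five atoms, running N5, O8, C7, C4, C1 and back to N5, and it has no formal charges. C1 is now a stereocentre, with a hydrogen, N5, C4 and the cyclopropyl group as its four different substituents. The cyclopropyl group and the two methyl groups come through unaltered as drawn.

How high is the barrier of this step? Energies are electronic, at B3LYP-D3(BJ)/def2-SVP; the barrier is counted from the complex of the two partners; each number in a solvent rests on single points at the gas-phase geometries and is set against the gas phase; 0.5 kcal/mol or less counts as about the same. The calculation gives this step a barrier of 19.7 kcal/mol in the gas phase. In the conductor-like model acetonitrile raises the barrier by 2.9 kcal/mol and toluene raises it by 1.6 kcal/mol. In SMD acetonitrile raises the barrier by 3.2 kcal/mol and toluene raises it by 2.0 kcal/mol. Which of the two continuum models is used, the conductor-like one or SMD, moves the barrier by no more than 0.5 kcal/mol for either solvent. The charges are IAO charges. The labelled atoms are C1, N5 and O8 of the nitrone and C4 and C7 of the alkyne: C1-C4 and O8-C7 form, C1-N5 drops to a single bond, C4-C7 drops to a double bond, and N5-O8 is drawn single on both sides. Signs aside, the labelled atoms bear 0.28 e less charge at the transition state than at the reactant end of the path. In every 100 steps computed alike whose labelled atoms bear over 0.10 e less charge, signs aside, at the transition state, acetonitrile in the conductor-like model lowers the barrier in 31, raises it in 32 and leaves it about the same in 37: this step belongs to the 32 with the higher barrier; in SMD acetonitrile raises this step's barrier.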